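`O=[C:8]1[C@H:1]2[CH:4]=[CH:9][C@@:10](C(F)(F)F)([O:3]1)[C:6](C(F)(F)F)=[CH:7]2>>O=[C:8]=[O:3].FC(F)(F)[c:10]1[cH:9][cH:4][cH:1][cH:7][c:6]1C(F)(F)F`

`C[C@@:10]12[CH:9]=[CH:4][C@@H:1]([C:8](=O)[O:3]1)[CH:7]=[C:6]2C(F)(F)F>>C[c:10]1[cH:9][cH:4][cH:1][cH:7][c:6]1C(F)(F)F.O=[C:8]=[O:3]`

As drawn, from left to right, either reaction is a retro-Diels-Alder loss of carbon dioxide from the bicyclic adduct of a 2-pyrone and an alkyne.

The single change between the two structures is the group on C10: the trifluoromethyl member carries a trifluoromethyl group there, the methyl member a methyl group. Everything else in the drawing is shared. Each starting molecule is a bicyclic lactone with two bridgehead carbons, C1 and C10. Three bridges of two atoms join them: C4 and C9, linked by a double bond; C7 and C6, also linked by a double bond; and the lactone bridge of C8 and O3, with C8 as the carbonyl carbon. C1 carries a hydrogen, and C6 carries a trifluoromethyl group in both members.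

In both reactions two bonds break, C1-C8 and C10-O3, and the drawing shows no new bond between separate pieces. The changed group stands directly on a reacting atom: C10 is one end of the breaking C10-O3 bond. O3-C8 rises to a double bond, and the lactone bridge leaves as carbon dioxide. The six carbons C1, C4, C9, C10, C6 and C7 remain as one ring, now a benzene ring. Its neighbouring carbons C10 and C6 hold the substituents: two trifluoromethyl groups in the trifluoromethyl member, a methyl and a trifluoromethyl group in the methyl member.

Either member's barrier starts from the reactant at its lowest located minimum; both media use one set of geometries, optimised in the gas phase; electronic energy and the level B3LYP-D3(BJ)/def2-SVP apply to every barrier here; gaps of 1.0 kcal/mol or less are left uncalled.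

In the gas phase one finds a barrier of 15.8 kcal/mol for the trifluoromethyl member and of 12.5 kcal/mol for the methyl member: the methyl member has the lower barrier, by 3.3 kcal/mol.

In a conductor-like polarizable continuum model of acetonitrile the barrier is 15.3 kcal/mol for the trifluoromethyl member and 11.4 kcal/mol for the methyl member; between the two lies a gap of 3.9 kcal/mol, the methyl member being the lower.

The change from the gas phase to the conductor-like model of acetonitrile moves the trifluoromethyl member's barrier by -0.5 kcal/mol and the methyl member's by -1.1 kcal/mol: the gap (the methyl member's barrier less the trifluoromethyl member's) goes from -3.3 kcal/mol to -3.9 kcal/mol and so moves by 0.6 kcal/mol.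

With 329 pairs of 247 reactions of this class counted, a single barrier moves by a median of 1.0 kcal/mol, the gap of a pair by a median of 0.4 kcal/mol, signs left aside; eight of ten gaps stay within 0.7 kcal/mol; the order that is called in the gas phase, in 129 pairs, stands in the conductor-like model of acetonitrile in 109, is turned round in none and is too close to call in 20; the class's count takes in this pair too.

As for a further pair of this class, the estimate of the gap in the conductor-like model of acetonitrile is the gap in the gas phase, to within 0.7 kcal/mol in eight cases of ten; against a gap's 0.4 kcal/mol, a barrier's own median move is 1.0 kcal/mol: twice as much or more; none of these numbers says how accurate the continuum model is.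

For this pair the gap's move is 0.6 kcal/mol: within the 0.7 kcal/mol that covers eight cases of ten; the pair's order holds: the methyl member has the lower barrier in the gas phase and in the conductor-like model of acetonitrile.

How often such an estimate holds was counted on some computed cases of the class; for further cases it may hold less often.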